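`[H]/[N:4]=[N:3]\C.N[C:2](O)=[O:5]`

Two bonds have to be made: N3-C2 forms and N4-O5 forms. Nothing is marked as breaking. In the drawn structures C2-O5 drops to a single bond, and N3-N4 drops to a single bond as well. The partners are `[H]/[N:4]=[N:3]\C`, whose N3 carries a methyl group and whose N4 carries a hydrogen, and `N[C:2](O)=[O:5]`, whose C2 holds an amino group and a hydroxyl group beside the doubly bonded O5. The product is `C[N:3]1[NH:4][O:5][C@:2]1(N)O`, where the methyl group still sits on N3 and both the amino and the hydroxyl group remain on C2.

What has to be known about the saddle point itself? Its reacting atoms, C2, N3, N4 and O5, form a ring of four atoms. The saddle point and the minima on both sides were optimised at B3LYP-D3(BJ)/def2-SVP; each other level named below is a single point on those geometries.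

How high is the barrier, and what does each level say of it? A number means nothing until its convention is fixed: energies are given in electronic energy at B3LYP-D3(BJ)/def2-SVP in the gas phase, unless something else is named, and a barrier is counted from the separated molecules. The geometry's own level comes with a 70.2 kcal/mol barrier in electronic energy above the separated molecules at B3LYP-D3(BJ)/def2-SVP in the gas phase. What does a second level make of the same structures? There the calculation finds a 76.6 kcal/mol barrier in electronic energy above the separated molecules at M06-2X/def2-TZVP//B3LYP-D3(BJ)/def2-SVP in the gas phase. And a third? It returns a 74.2 kcal/mol barrier in electronic energy above the separated molecules at ωB97M-V/def2-TZVP//B3LYP-D3(BJ)/def2-SVP in the gas phase.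

How large is each difference against the geometry's own level, and which way does it point? Set against B3LYP-D3(BJ)/def2-SVP, M06-2X/def2-TZVP//B3LYP-D3(BJ)/def2-SVP raises the barrier, counted from the separated molecules, by 6.5 kcal/mol, both in electronic energy in the gas phase. Set against B3LYP-D3(BJ)/def2-SVP, ωB97M-V/def2-TZVP//B3LYP-D3(BJ)/def2-SVP raises the barrier, counted from the separated molecules, by 4.0 kcal/mol, both in electronic energy in the gas phase.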